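On both sides of the step the organic skeleton keeps its fused pair of carbon rings, with the ketone, the methylene group on the ring carbon beside that ketone, the hydroxyl group at the ring fusion, and the side chain with its methyl and secondary hydroxyl groups. The phosphine and both carbonyl ligands also stay on the metal throughout. The step is drawn here: `[RhH:3]<-1(<-[CH:5](=[CH2:1]1)[C@H](C)[C@@H](O)[C@@H]1[C@]2([C@@H](CC1)CC(=O)C2=C)O)(<-[C-]#[O+])(<-[C-]#[O+])<-[P:4](C)(C)C>>[Rh:3](<-[C-]#[O+])(<-[P:4](C)(C)C)([C@@H:5]([C@H](C)[C@H]([C@@H]1[C@@]2(O)[C@H](CC(C2=C)=O)CC1)O)[CH3:1])<-[C-]#[O+]`. OrbMol v2 (a neural network potential) yielded geometries and energies. On the left, the metal carries H3 as a hydride and holds the terminal alkene C5-C1 side-on. The inner carbon C5 bears the side chain, and the outer carbon C1 is a bare methylene end. At the start Rh3 bears trimethylphosphine and two carbon monoxide ligands. The methylene group beside the ketone stays off the metal on both sides. On the right, C1 is a methyl end on C5, and C5 sits on Rh3 through a single bond. The change drawn is an insertion of an alkene into a rhodium-hydrogen bond that gives the branched alkyl. In the drawing C1-H3 forms while Rh3-H3 and Rh3-C1 break. The alkene starts turned across the bond from Rh3 to H3 and must line up on the way.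

The drawing leaves several questions open. How far has H3 travelled towards C1 at the saddle point, and how firmly does Rh3 still hold H3 there? How firmly does the metal grip each alkene carbon? How much does C5-C1 stretch, and how does the phosphine respond? What does the climb cost, and does the step run downhill?

Before the step Rh3-H3 is 1.57 Å, at the saddle point 1.62 Å. At the transition state C1-H3 is 1.60 Å, after the step 1.09 Å. At the saddle point Rh3-C1 is 2.24 Å. Rh3-C5 is 2.16 Å in the transition structure. C5-C1 passes from 1.40 Å through 1.43 Å in the transition state to 1.53 Å. The angle C5-Rh3-H3 measures 77° at the saddle. The angle Rh3-H3-C1 measures 88° at the saddle point. At that point H3 stands between the metal and C1, on the same face as the alkene. Rh3-P4 is 2.34 Å before the step and 2.31 Å in the transition state.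

OrbMol v2 approximates ωB97M-V/def2-TZVPD; a small network trained at this level on like steps corrected its electronic energies. One arrangement of the ligands was computed. The measure is gas-phase electronic energy, from the starting minimum. The climb to the saddle point takes an activation barrier of 16.7 kcal/mol. The path started from a single starting conformer. The second minimum sits 3.1 kcal/mol below the first. Zero-point energy is left out of the electronic energies, while a hydrogen moves in this step. The earlier and later steps of the cycle were not computed.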